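`Cl[C:6]#[N+:1][O-:2].COC(=O)c1cccc(/[CH:7]=[N:3]/C)c1>>COC(=O)c1cccc([C@H:7]2[O:2][N:1]=[C:6](Cl)[N:3]2C)c1`

`Br[C:6]#[N+:1][O-:2].COC(=O)c1cccc(/[CH:7]=[N:3]/C)c1>>COC(=O)c1cccc([C@H:7]2[O:2][N:1]=[C:6](Br)[N:3]2C)c1`

The two reactions drawn here belong to one class: read from left to right, each is a 1,3-dipolar cycloaddition of a nitrile oxide to an imine.

Same in both reactions: the imine partner. It is a benzene ring with a methyl ester group and, meta to that, the imine carbon C7, which carries one hydrogen and is double-bonded to N3; N3 carries a methyl group. The skeleton of the other partner is shared too: C6 is triple-bonded to N1, N1 carries the formal positive charge and is bonded to O2, and O2 carries the formal negative charge.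

The bond changes are the same for the chloro member and the bromo member. C6-N3 forms and O2-C7 forms, joining the two ends of the nitrile oxide to the two atoms of the imine double bond. C6-N1 drops to a double bond. N3-C7 drops to a single bond. No bond is drawn as breaking outright.

The one thing changed is the halogen on C6: chlorine in the chloro member, bromine in the bromo member. It sits directly on a reacting atom, C6, which takes on the new bond to N3, and it stays there in the product. The ester group lies further off, on the benzene ring.

Each product holds a five-membered ring: O2 bonded to N1, N1 double-bonded to C6, C6 bonded to N3, N3 bonded to C7, and C7 bonded back to O2. In that ring C6 bears the halogen, N3 its methyl group, and C7 one hydrogen and the benzene ring with its ester group.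

One set of geometries, from B3LYP-D3(BJ)/def2-SVP, serves both levels; the barriers are given in electronic energy, in the gas phase; which barrier is the lower is said only for gaps over 1.0 kcal/mol; a barrier means, for both members, the height above the separated molecules. At B3LYP-D3(BJ)/def2-SVP the barrier is 2.0 kcal/mol for the chloro member and 3.6 kcal/mol for the bromo member, a gap of 1.6 kcal/mol with the chloro member as the lower. The chloro member's barrier stands at 4.4 kcal/mol and the bromo member's at 5.5 kcal/mol at B3LYP-D3(BJ)/def2-TZVP: the chloro member has the lower barrier, by 1.1 kcal/mol. Between B3LYP-D3(BJ)/def2-SVP and B3LYP-D3(BJ)/def2-TZVP the two barriers move by +2.4 kcal/mol (the chloro member) and +1.9 kcal/mol (the bromo member): the gap (the bromo member's barrier less the chloro member's) goes from +1.6 kcal/mol to +1.1 kcal/mol and so moves by 0.5 kcal/mol. With 71 pairs of 63 reactions of this class counted, a single barrier moves by a median of 3.1 kcal/mol, the gap of a pair by a median of 0.5 kcal/mol, signs left aside; eight of ten gaps stay within 1.1 kcal/mol; taken over the 60 pairs whose gap is called at B3LYP-D3(BJ)/def2-SVP: the same order at B3LYP-D3(BJ)/def2-TZVP in 52, the other order in none, too close to call in 8; the class's count takes in this pair too. Where a further pair of the class comes in, the gap at B3LYP-D3(BJ)/def2-SVP stands for the gap at B3LYP-D3(BJ)/def2-TZVP, give or take 1.1 kcal/mol in eight cases of ten; a barrier by itself moves by 3.1 kcal/mol in the median, at least twice as far as a gap (0.5 kcal/mol); what is counted is what the change of level does to a pair's gap, not the error of either level. The gap of this pair moves by 0.5 kcal/mol, which lies within the 1.1 kcal/mol that covers eight cases of ten; the chloro member has the lower barrier at B3LYP-D3(BJ)/def2-SVP and at B3LYP-D3(BJ)/def2-TZVP alike: the order holds.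

How often such an estimate holds was counted on some computed cases of the class; for further cases it may hold less often.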